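`[H]/N=[C:1]1/[C:4](=O)[NH:2][CH2:6]1`

The bonds C6-C1, N2-C4, C4-C1 and C6-N2 are the ones at stake in `[H]/N=[C:1]1/[C:4](=O)[NH:2][CH2:6]1>>[NH:2]=[CH2:6].N=[C:1]=[C:4]=O`. Its class: steps of two public data sets, computed anew, in which bonds between the same elements form, break and change their order in the same pattern. The reactant, `[H]/N=[C:1]1\[CH2:6][NH:2][C:4]1=O`, is a four-membered cyclic amide, a lactam, whose ring runs from C1 to C4, on to N2, on to C6 and back to C1. All four ring bonds are drawn single. C4 is the carbonyl carbon of the amide: it bears the oxygen by a double bond and is joined to N2, the amide nitrogen, which carries one hydrogen. C6 is a methylene carbon lying between N2 and C1. C1 carries no hydrogen; it bears an imine nitrogen outside the ring by a double bond, and that nitrogen carries one hydrogen. C1 and C4 are neighbours, so the imine and the carbonyl group stand on adjacent ring carbons. No formal charge is drawn on any atom. Two bonds break, C6-C1 and N2-C4, and these two ring bonds share no atom. No bond forms between atoms that were unbonded in the reactant, and no hydrogen changes its place. The imine nitrogen and the carbonyl oxygen keep their double bonds as drawn. At the saddle point the reacting atoms form a ring of four atoms. One product is methanimine, `[CH2:6]=[NH:2]`, with a new double bond C6-N2. The other is the iminoketene `N=[C:1]=[C:4]=O`, with a new double bond C4-C1, which makes an open chain of cumulated double bonds from the imine nitrogen through C1 and C4 to the oxygen. Both barriers are electronic energies in the gas phase, counted from the minimum at the reactant end of the path, on geometries from B3LYP-D3(BJ)/def2-SVP. +0.4 kcal/mol: by so much this step's barrier moves from M06-2X/def2-TZVP, 72.7 kcal/mol, to ωB97M-V/def2-TZVP, 73.1 kcal/mol. Among the 85 steps of its class computed alike the median move is +0.6 kcal/mol; between -0.3 kcal/mol and +1.7 kcal/mol lie eight of ten: this step lies inside that span. What to allow for on a next step of this class computed alike: 1.1 kcal/mol around the barrier at M06-2X/def2-TZVP with the class's median added, as in eight of ten or more of these steps. This step's own sum, 73.3 kcal/mol, misses its barrier at ωB97M-V/def2-TZVP by 0.2 kcal/mol: within the allowance; without the median added the miss is 0.4 kcal/mol; this step is one of the 85 steps counted.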